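Reading `C/[C:4](O)=[C:8](/N)[CH2:1][NH:3]C>>C[C:4](O)([C:8](N)=[CH2:1])[NH:3]C` from the left, C4 carries a methyl group and a hydroxyl group, C8 carries a primary amino group, and a double bond joins these two carbons. The remaining position on C8 is taken by C1, a methylene carbon. C1 in turn carries N3, the nitrogen of a secondary amine, whose other partners are a methyl group and one hydrogen. The drawn molecule has no ring: C4, C8 and C1 make a chain of three carbons, with N3 attached at the C1 end. Both sides of the arrow have the same atoms, and no partner enters or leaves. This is one step of one molecule.

The steps of its class are taken from two public data sets and computed anew: those in which the same pattern of bonds between the same elements forms, breaks and changes in order.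

In this step the amine nitrogen changes ends on the three-carbon chain. N3-C4 forms. C1-N3 breaks. C4-C8 drops to a single bond, and C1-C8 rises to a double bond. At the saddle point, N3, C4, C8 and C1 form a ring of four atoms. No hydrogen passes from one atom to another, and the hydroxyl group, the primary amino group and both methyl groups stay on the atoms that carried them in the reactant. What is new in the product is a carbon at C4 with four single bonds, to its methyl group, its hydroxyl group, N3 and C8, and a terminal methylene at C1, double-bonded to C8.

Gas phase, electronic energies, barriers from the minimum at the reactant end of the path; the geometries come from B3LYP-D3(BJ)/def2-SVP. From M06-2X/def2-TZVP to ωB97M-V/def2-TZVP this step's barrier goes from 69.6 kcal/mol to 67.8 kcal/mol: by -1.8 kcal/mol. The class's own record, 181 steps computed alike: a median move of -1.5 kcal/mol, eight of ten from -2.2 kcal/mol to -0.9 kcal/mol: this step lies inside that span. A next step of this class computed alike: its barrier at M06-2X/def2-TZVP plus the class's median, give or take 0.7 kcal/mol, is what to expect at ωB97M-V/def2-TZVP: it held in eight of ten or more of these steps. For this step too the sum came within the allowance: 68.1 kcal/mol, 0.3 kcal/mol from its barrier at ωB97M-V/def2-TZVP; taken as it is, the barrier at M06-2X/def2-TZVP misses that at ωB97M-V/def2-TZVP by 1.8 kcal/mol; this step is one of the 181 steps counted.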